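Start with the groups in the drawing: `CS(CCO/N=[N+](\[O-])N(C(OC(C)(C)C)=O)[CH:3](C)C)(=O)=O.O=C1[N:8](C(=O)c2c1cccc2)[O:1]>>O=S(CCO/N=[N+](\[O-])N(C(=O)OC(C)(C)C)[C:3](C)C)(C)=O.O=C1[N:8](C(c2c1cccc2)=O)[OH:1]`. The reacting carbon, C3, carries two methyl groups and H3, and its fourth bond goes to a nitrogen. That nitrogen bears a tert-butoxycarbonyl group and a second nitrogen with a formal positive charge. The second nitrogen holds an oxygen with a formal negative charge and a double bond to a third nitrogen, whose oxygen carries a two-carbon chain capped by a methylsulfonyl group. The other partner, the phthalimide oxyl, is a five-membered ring fused to a benzene ring, with two carbonyl groups in the five-membered ring. N8 stands between those two carbonyl groups, and O1 sits on N8 with no hydrogen on it.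

This is a hydrogen atom transfer to the phthalimide N-oxyl radical. C3-H3 breaks and H3-O1 forms. At the saddle point, how long are these two bonds? The optimised structure shows an H3-O1 length of 1.19 Å and C3-H3 at 1.36 Å at the saddle. For comparison, the two outer structures give a C3-H3 length of 1.09 Å at the path's start and an H3-O1 distance of 0.97 Å at the end of the path.

What happens to N8-O1, the bond that holds the oxygen taking up H3? The three structures give N8-O1 measuring 1.25 Å at the reactant end, an N8-O1 distance of 1.32 Å in the transition structure and an N8-O1 distance of 1.37 Å at the path's end.

Now the energies. The source of energies and geometries is OrbMol v2, which is a neural network potential. The potential approximates ωB97M-V/def2-TZVPD. A small network taught on like steps at the potential's target DFT level corrected each electronic energy. For what comes next, the measure is gas-phase electronic energy, from the complex of the two partners. How much does it cost to take H3 off C3, with that substituted nitrogen beside it? The computation gives a 27.8 kcal/mol barrier. And where do the products stand? The step carries a 16.4 kcal/mol reaction energy between the two end minima, with the products together as one complex. The start is one located arrangement of the partners, in one conformer, which need not be the lowest. The electronic energies include no zero-point energy, while a hydrogen moves in this step.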